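The bonds at issue in `Cc1cc(-n2cc(C(c3ccc(C(C)C)cc3)=O)nn2)[c:1](cc1)[O-:4].[CH3:3][Br:7]>>CC(C)c1ccc(C(c2nnn(-c3[c:1]([O:4][CH3:3])ccc(C)c3)c2)=O)cc1.[Br-:7]` are two: O4-C3 forms and C3-Br7 breaks. In the substrate, O4 stands on C1 of a benzene ring and bears the formal negative charge; in the products that charge stands on Br7, and C3 is bonded to O4. The drawing shows a displacement of halide from an alkyl halide by an aryloxide. How high is the saddle point between these two sides? And what does "the barrier" mean, given that one saddle point can be quoted as several numbers, all correct? Which kind of energy is meant, and from where is the count made?

To fix the terms, barriers count from the isolated molecules, as gas-phase electronic energy, where nothing else is named. The energies and coordinates were produced by OrbMol v2, a neural network potential. The plain answer comes in these terms: the computation yields a barrier of 5.9 kcal/mol in electronic energy above the separated molecules. A single initial conformer stands behind the barrier.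

Electronic energy is the bare quantity, and the next kind to place is free energy. Its low modes are treated after Grimme: each vibration's entropy lies between that of a harmonic oscillator and that of a free rotor, the softer the vibration, the closer to the rotor, while zero-point energy and enthalpy stay harmonic. The barrier measured from the separate molecules grows by 12.0 kcal/mol as free energy (298 K, 1 atm, low modes after Grimme) replaces electronic energy. The same saddle point then stands at a barrier of 17.9 kcal/mol in free energy above the isolated molecules.

Which zero applies is a further question. The substrate and the bromomethane can be taken apart, or as the pair that they form. Here the computation returns a barrier of 14.3 kcal/mol in electronic energy above the complex of both partners. From the complex of both partners the electronic barrier is 8.4 kcal/mol higher than from the isolated molecules. In free energy the matching number is a barrier of 16.6 kcal/mol in free energy above the partners' complex. The potential was built to copy ωB97M-V in def2-TZVPD.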